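Student: In `C[S@@:1](=[O:3])[CH2:8][CH2:5]c1ccco1>>C[S:1][OH:3].c1coc([CH:5]=[CH2:8])c1`, which bonds have to be made and which have to be broken?

Tutor: H5-O3 has to form, while H5-C5 and C8-S1 have to break. As drawn, from left to right, this step is a sulfoxide syn elimination.

Now the molecules, beginning on the left. The reactant is a sulfoxide. Its sulfur, S1, carries a methyl group, O3 on a drawn double bond, and the methylene carbon C8, and the drawing specifies the configuration at S1. C8 is joined to C5, another methylene carbon. C5 bears H5, a further hydrogen and a furan ring, attached at the ring carbon next to the ring oxygen. The furan ring has five atoms, one of them oxygen.

On the right stand two molecules. One is methanesulfenic acid, in which S1 has the methyl group and a single bond to O3, and O3 bears the former H5 as its hydroxyl hydrogen. The other is a furan that carries a vinyl group on the ring carbon next to the ring oxygen. H5 passes from C5 to O3. The sulfur-oxygen bond is drawn single on this side, and S1 has no configuration marked. C5-C8 rises to a double bond. In the alkene, C8 is a methylene end with two hydrogens, and C5 bears one hydrogen and the furan ring.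

By reaction energy is meant the difference between the separate, relaxed molecules of the two sides; electronic energies in the gas phase are used throughout; the two levels differ in how the energy is computed, not in the structures: the geometries are those of B3LYP-D3(BJ)/def2-SVP. For this step the calculation gives a reaction energy of 13.7 kcal/mol at M06-2X/def2-TZVP and of 16.1 kcal/mol at ωB97M-V/def2-TZVP, a shift of +2.4 kcal/mol. Over 87 counted steps of this class, the median shift is +1.9 kcal/mol, with eight of ten between +1.5 kcal/mol and +2.3 kcal/mol; among those counted, this step lies over that span. As to a further step of the class, the class's rule gives that step's reaction energy at ωB97M-V/def2-TZVP as the one at M06-2X/def2-TZVP plus 1.9 kcal/mol, usually to within 0.4 kcal/mol, as far as that span reaches from the median; what the margin covers is the shift's spread among the counted steps, not the error of either level. For this step the rule yields 13.7 kcal/mol plus 1.9 kcal/mol, that is 15.6 kcal/mol; the calculation at ωB97M-V/def2-TZVP has 16.1 kcal/mol; the two values lie 0.5 kcal/mol apart, outside the margin.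

How often such an estimate holds was counted on some computed cases of the class; for further cases it may hold less often.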